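`C=C/[CH:7]=[CH:4]\[CH:3]=[CH:2]/[CH2:1]c1ccc(F)cc1>>C=C[CH2:7]/[CH:4]=[CH:3]\[CH:2]=[CH:1]\c1ccc(F)cc1`

`C=C/[CH:7]=[CH:4]\[CH:3]=[CH:2]/[CH2:1]C(C)(C)C>>C=C[CH2:7]/[CH:4]=[CH:3]\[CH:2]=[CH:1]\C(C)(C)C`

Taken from left to right as drawn, the one reaction is a [1,5]-sigmatropic hydrogen shift and so is the other.

Both reactions share a chain of seven carbons. On the left-hand side its carbon-carbon double bonds are the terminal vinyl unit attached to C7, C4-C7 and C2-C3, and C1 at the opposite end is a saturated carbon bearing two hydrogens, one of them H1, and the group that varies. On the right-hand side C7 is the saturated carbon, with two hydrogens, one of them the former H1, between the vinyl unit and C4. H1-C7 forms and H1-C1 breaks. C1-C2 rises to a double bond, and C3-C4 rises to a double bond. C2-C3 drops to a single bond, and C4-C7 drops to a single bond. The one change from member to member is the group on C1. The 4-fluorophenyl member has a benzene ring joined through one ring carbon, with fluorine on the ring carbon opposite. The tert-butyl member has a quaternary carbon bearing three methyl groups. On each side of both reactions the group stands on C1, an atom whose bonds change. On the right-hand side it is four bonds from C7.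

Both reaction energies are defined alike: the difference between the reactant and the product, each at its lowest located minimum, with the left-hand side subtracted; two reaction energies within 1.0 kcal/mol of each other are too close to call; otherwise the more negative one is named as the lower; reactants and products keep their gas-phase structures, and the solvent model is applied to these in a single-point calculation; neither the kind of energy nor the level changes: each number is an electronic reaction energy at B3LYP-D3(BJ)/def2-SVP.

For the reaction energy in the gas phase the calculation returns 0.8 kcal/mol for the 4-fluorophenyl member and 5.8 kcal/mol for the tert-butyl member; the 4-fluorophenyl member's reaction energy is the lower of the two, by 5.0 kcal/mol.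

In a conductor-like polarizable continuum model of acetonitrile the reaction energy of the 4-fluorophenyl member is 0.8 kcal/mol and that of the tert-butyl member 5.8 kcal/mol; the difference comes to 5.0 kcal/mol, and the lower value belongs to the 4-fluorophenyl member.

The tert-butyl member's reaction energy less the 4-fluorophenyl member's equals the energy of an exchange on paper, in which the tert-butyl member's reaction runs forwards and the 4-fluorophenyl member's backwards.

On going from the gas phase to the conductor-like model of acetonitrile the reaction energy of the 4-fluorophenyl member shifts by 0.0 kcal/mol, the one of the tert-butyl member by 0.0 kcal/mol: the difference stays at +5.0 kcal/mol, the same to the tenth.

The count for this class covers 146 pairs built from 105 reactions: one reaction energy shifts by 0.4 kcal/mol and a pair's difference by 0.3 kcal/mol (median sizes); in eight pairs out of ten the difference changes by 0.7 kcal/mol at most; of 81 pairs with a lower member in the gas phase, that member is still the lower in the conductor-like model of acetonitrile in 62, the other one in none, and the call is too close in 19; this pair is part of that count.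

If a further pair from the class is to be judged, no correction is applied: the difference in the gas phase is taken over in the conductor-like model of acetonitrile, and eight times out of ten that misses by 0.7 kcal/mol or less; the lower member stays the lower in 62 of 81 pairs that can be ranked; one reaction energy alone shifts by 0.4 kcal/mol in the median, more than the 0.3 kcal/mol of a difference but short of double; what is measured is the change of medium, not the error of the continuum model.

In this pair the difference is the same to the tenth at both settings, within the rule's 0.7 kcal/mol; the ranking is the same both times: the 4-fluorophenyl member lies lower in the gas phase and in the conductor-like model of acetonitrile.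

How often such an estimate holds was counted on some computed cases of the class; for further cases it may hold less often.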